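The question is how far the barrier of the step `CC1(C(F)F)CC[C:9](=[O+:5][O-:4])CC1>>CC1(C(F)F)CC[C:9]2(CC1)[O:5][O:4]2` differs from level to level when the geometries stay those of one optimisation.

The molecule is built on a six-membered carbon ring. One ring carbon bears a methyl group and a difluoromethyl group. The reacting carbon, C9, stands opposite that carbon in the ring. Its neighbours are two ring methylene groups, and it is doubly bonded to O5. O5 carries the formal positive charge and is bonded to the terminal O4, which carries the formal negative charge. To reach the product, C9-O4 forms and C9-O5 drops to a single bond. C9 then carries both oxygens, O4 and O5 remain bonded to each other, and the formal charges are gone. The second ring of the product has three members: one carbon and two oxygens. As drawn, from left to right, this step is a closure of a carbonyl oxide to a dioxirane.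

The saddle point and the minima on both sides were optimised at B3LYP-D3(BJ)/def2-SVP, in the gas phase. Every other level in this answer is a single point on those geometries. Three of these levels share one functional and differ in basis set, and the fourth has a functional of its own. What does each single point do to the barrier? How high is the barrier at each level? And what becomes of the reaction energy?

Unless something else is named, an energy here is an electronic energy at B3LYP-D3(BJ)/def2-SVP in the gas phase and a barrier is counted from the reactant at its lowest located minimum. Start with the three levels that share a functional. Going from B3LYP-D3(BJ)/def2-SVP to M06-2X/6-31G(d)//B3LYP-D3(BJ)/def2-SVP, in electronic energy in the gas phase, moves the barrier, counted from the reactant at its lowest located minimum, by 0.3 kcal/mol: the two values count as about the same. Next in that series, going from B3LYP-D3(BJ)/def2-SVP to M06-2X/6-311+G(d,p)//B3LYP-D3(BJ)/def2-SVP, in electronic energy in the gas phase, moves the barrier, counted from the reactant at its lowest located minimum, by 0.2 kcal/mol: the two values count as about the same. Closing that series, going from B3LYP-D3(BJ)/def2-SVP to M06-2X/def2-TZVP//B3LYP-D3(BJ)/def2-SVP, in electronic energy in the gas phase, moves the barrier, counted from the reactant at its lowest located minimum, by 0.3 kcal/mol: the two values count as about the same. Now the remaining functional. Going from B3LYP-D3(BJ)/def2-SVP to ωB97M-V/def2-TZVP//B3LYP-D3(BJ)/def2-SVP, in electronic energy in the gas phase, lowers the barrier, counted from the reactant at its lowest located minimum, by 2.6 kcal/mol.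

How high, then, is the barrier itself? The starting value is a barrier that comes to 21.6 kcal/mol above the reactant at its lowest located minimum, in electronic energy at B3LYP-D3(BJ)/def2-SVP in the gas phase. Taking the levels in the same order, the calculation arrives at a barrier that comes to 21.3 kcal/mol above the reactant at its lowest located minimum, in electronic energy at M06-2X/6-31G(d)//B3LYP-D3(BJ)/def2-SVP in the gas phase. The next single point gives a barrier that comes to 21.4 kcal/mol above the reactant at its lowest located minimum, in electronic energy at M06-2X/6-311+G(d,p)//B3LYP-D3(BJ)/def2-SVP in the gas phase. The one after it yields a barrier that comes to 21.3 kcal/mol above the reactant at its lowest located minimum, in electronic energy at M06-2X/def2-TZVP//B3LYP-D3(BJ)/def2-SVP in the gas phase. The final single point gives a barrier that comes to 19.0 kcal/mol above the reactant at its lowest located minimum, in electronic energy at ωB97M-V/def2-TZVP//B3LYP-D3(BJ)/def2-SVP in the gas phase.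

What of the energy between the two minima themselves? The geometry's own level supplies a reaction energy of -20.8 kcal/mol between the reactant and the product, each at its lowest located minimum, in electronic energy at B3LYP-D3(BJ)/def2-SVP in the gas phase. The single points, in the same order, begin with a reaction energy of -29.3 kcal/mol between the reactant and the product, each at its lowest located minimum, in electronic energy at M06-2X/6-31G(d)//B3LYP-D3(BJ)/def2-SVP in the gas phase. Next comes a reaction energy of -26.0 kcal/mol between the reactant and the product, each at its lowest located minimum, in electronic energy at M06-2X/6-311+G(d,p)//B3LYP-D3(BJ)/def2-SVP in the gas phase. After it stands a reaction energy of -26.5 kcal/mol between the reactant and the product, each at its lowest located minimum, in electronic energy at M06-2X/def2-TZVP//B3LYP-D3(BJ)/def2-SVP in the gas phase. The series closes with a reaction energy of -25.2 kcal/mol between the reactant and the product, each at its lowest located minimum, in electronic energy at ωB97M-V/def2-TZVP//B3LYP-D3(BJ)/def2-SVP in the gas phase.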